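`[CoH:4]<-1(<-[P:1](C)(C)C)(<-[C-]#[O+])(<-[CH:3](=[CH2:5]1)CN1C(=O)/C(=C/c2cc(C)n(CC)c2C)SC1=S)<-[C-]#[O+]`

The rhodanine ring stays the same on both sides. The pyrrole with its ethyl and methyl groups stays too. The methylene linking C3 to the ring nitrogen stays as well. The phosphine and the carbon monoxides remain on Co4. Here is the step, a cobalt hydride holding an alkene: `[CoH:4]<-1(<-[P:1](C)(C)C)(<-[C-]#[O+])(<-[CH:3](=[CH2:5]1)CN1C(=O)/C(=C/c2cc(C)n(CC)c2C)SC1=S)<-[C-]#[O+]>>[Co:4](<-[P:1](C)(C)C)(<-[C-]#[O+])([C@H:3](CN1C(=S)S/C(=C\c2c(n(c(c2)C)CC)C)C1=O)[CH3:5])<-[C-]#[O+]`. I read the metal first. At the start Co4 holds trimethylphosphine and two carbon monoxide ligands. Co4 also holds H4, and C3 and C5 share a side-on hold on Co4. In the end drawing C3 is a secondary alkyl carbon on Co4, and C5 is its methyl group. The step is a hydride shift from cobalt to the end carbon of a bound alkene. C5-H4 forms while Co4-H4 and Co4-C5 turn into an agostic contact. The source of both geometries and energies is a neural network potential, OrbMol v2; OrbMol v2 approximates ωB97M-V/def2-TZVPD, and a small network trained at this level on similar steps corrected both geometries and energies. At the start the alkene lies across the line from Co4 to H4, so its turn is part of the climb.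

The forecaster had the structures, the type of step, the method and a remark on the start, and no number. The forecaster read the metal as a saturated hydride and reasoned that the strong phosphine donor left the hydride electron-rich and somewhat loosened, which helped its transfer. It judged that the carbon monoxides held the metal fairly electron-poor. It counted the turning of the alkene as an added cost, and it reasoned that the side chain on C3 pressed on the phosphine, lifting the barrier a little above the simple ethene case, though it held cobalt hydride insertions to be generally easy. For the end it expected an unsaturated, crowded secondary alkyl that regained some stability as a hydrogen on C5 leaned back to the metal. It weighed the new carbon-hydrogen and cobalt-carbon bonds against the lost cobalt-hydrogen bond and alkene pi bond, and it judged the balance slightly uphill. It pictured the top of the barrier as early to middling, with Co4-H4 stretched only slightly and C5-H4 still long.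

Now the calculation. The complex was treated as a singlet throughout. One arrangement of the ligands was computed. No other reactive group of the molecule was examined. I follow H4 first. C5-H4 goes from 1.64 Å at the top of the barrier to 1.16 Å in the final form. For C5-H4 at the saddle the forecast stood at 1.72 Å, 0.08 Å too long. Co4-H4 runs from 1.46 Å through 1.49 Å at the top of the barrier to 1.75 Å. For Co4-H4 at the saddle the guess stood at 1.54 Å, 0.05 Å too long. I turn to the carbons on the metal. At the top of the barrier Co4-C5 comes to 2.12 Å; it is 2.06 Å in the starting form and 2.21 Å in the final form. C3-C5 is 1.40 Å in the starting form, 1.40 Å at the top of the barrier and 1.50 Å in the final form. At the top of the barrier Co4-C3 is 2.07 Å, in the final form 1.96 Å. I check the angles. The angle C3-Co4-H4 measures 89° at the top of the barrier, and the angle Co4-H4-C5 is 85° at the top of the barrier. The phosphine comes next. On Co4, P1 starts opposite H4, and at the end it stands beside H4. Co4-P1 moves from 2.22 Å through 2.18 Å at the top of the barrier to 2.19 Å. At the end H4 and C5 are held by Co4 in an agostic contact that is not drawn. Then the energies. Counting starts at the starting minimum, with gas-phase electronic energy. I get an activation barrier of 7.7 kcal/mol. One initial conformer underlies the barrier. For the barrier the guess stood at 11.0 kcal/mol, 3.3 kcal/mol too high. The end lies 1.3 kcal/mol above the start. The guess for end minus start, 2.0 kcal/mol, was 0.7 kcal/mol too high. I also read off a return barrier of 6.4 kcal/mol. Zero-point energy is left out of the electronic energies, and a hydrogen moves in this step. Which carbon ends on cobalt was set by the drawing and not found by the calculation.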